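`CN(C)c1cc[c:7]([C:1](=O)[N:5]=[N+:9]=[N-:2])cc1>>CN(C)c1cc[c:7]([N:5]=[C:1]=O)cc1.[N:9]#[N:2]`

`N#Cc1cc[c:7]([C:1](=O)[N:5]=[N+:9]=[N-:2])cc1>>N#Cc1cc[c:7]([N:5]=[C:1]=O)cc1.[N:9]#[N:2]`

One class holds both reactions shown: taken from left to right as drawn, either one is a Curtius rearrangement.

The 4-(dimethylamino)phenyl member carries a dimethylamino group on its benzene ring, and the 4-cyanophenyl member carries a cyano group at that very ring position; that is the single change between the two structures. On the left-hand side of each reaction stands one molecule, an acyl azide: ring carbon C7 is bonded to the carbonyl carbon C1, C1 to the azide nitrogen N5, and N5 to the nitrogen chain N9 and N2. On the right-hand side stand two molecules, an aryl isocyanate and dinitrogen. The bond changes are the same in both members. C7-N5 forms. C7-C1 breaks, and N5-N9 breaks. C1-N5 rises to a double bond, and N5 and C1 now belong to the isocyanate. N9 and N2 make up the dinitrogen: N9-N2 is drawn double on the left-hand side and triple on the right-hand side. Neither changed group stands on an atom whose bonds change, or next to one. Each sits further off, on the ring carbon opposite C7, three ring bonds away; on the left-hand side C7 carries C1, on the right-hand side N5.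

For both members the reaction energy is taken between the separate, relaxed molecules of the two sides, right-hand side less left-hand side; gas phase and electronic energy are common to the four reaction energies; at neither level is a structure relaxed again: reactants and products stand as optimised at B3LYP-D3(BJ)/def2-SVP; lower means further towards the negative; at 1.0 kcal/mol or less apart, two reaction energies are too close to call.

At B3LYP-D3(BJ)/def2-SVP the 4-(dimethylamino)phenyl member shows a reaction energy of -40.6 kcal/mol, the 4-cyanophenyl member one of -45.1 kcal/mol; the 4-cyanophenyl member's reaction energy is the lower of the two, by 4.5 kcal/mol.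

At B3LYP-D3(BJ)/def2-TZVP, -44.9 kcal/mol is computed as the reaction energy of the 4-(dimethylamino)phenyl member, -49.9 kcal/mol as that of the 4-cyanophenyl member: a difference of 5.0 kcal/mol, and the 4-cyanophenyl member lies lower.

Run the 4-cyanophenyl member's reaction forwards and the 4-(dimethylamino)phenyl member's backwards, on paper: the energy of that exchange is the 4-cyanophenyl member's reaction energy less the 4-(dimethylamino)phenyl member's.

Putting B3LYP-D3(BJ)/def2-TZVP in place of B3LYP-D3(BJ)/def2-SVP shifts the 4-(dimethylamino)phenyl member's reaction energy by -4.3 kcal/mol and the 4-cyanophenyl member's by -4.8 kcal/mol; that takes the difference from -4.5 kcal/mol to -5.0 kcal/mol: a change of 0.5 kcal/mol.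

From 203 reactions of this class 297 pairs were formed and counted: one reaction energy shifts by 4.9 kcal/mol and a pair's difference by 0.2 kcal/mol (median sizes); in eight pairs out of ten the difference changes by 0.5 kcal/mol at most; ranking is possible at B3LYP-D3(BJ)/def2-SVP for 148 pairs: at B3LYP-D3(BJ)/def2-TZVP the ranking comes out the same in 136, opposite in none, too close to call in 12; this pair is part of that count.

In the case of one more pair from this class, the difference at B3LYP-D3(BJ)/def2-SVP is kept as the estimate at B3LYP-D3(BJ)/def2-TZVP, with 0.5 kcal/mol either way covering eight cases out of ten; the lower member stays the lower in 136 of 148 pairs that can be ranked; for a single reaction energy the median shift is 4.9 kcal/mol, two times the difference's 0.2 kcal/mol or more; the counts compare one setting with the other and give no verdict on either level.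

Held against that rule, this pair's difference changes by 0.5 kcal/mol, within the rule's 0.5 kcal/mol; at B3LYP-D3(BJ)/def2-SVP as at B3LYP-D3(BJ)/def2-TZVP, the lower reaction energy belongs to the 4-cyanophenyl member.

How often such an estimate holds was counted on some computed cases of the class; for further cases it may hold less often.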